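A: `[Rh+2:1]<-1<-2<-3<-4(<-[cH]5[cH-]4[cH]3[cH]2[cH]15)([O:3]C(=[O:2])C)<-[n:4]1cncc(c1-c1[cH:6]cco1)-c1cccc(c1)F>>[Rh+2:1]<-1<-2<-3<-45(<-[n:4]6cncc(c6-c6[c:6]5cco6)-c5cc(ccc5)F)(<-[cH]5[cH]4[cH]1[cH]3[cH-]52)<-[O:3]=C([OH:2])C` Begin at the fluorine, on a phenyl ring, and walk inward. That ring hangs on a pyrimidine, and the neighbouring pyrimidine carbon carries a furan through the furan carbon beside its oxygen.

B: The next furan carbon along is C6, holding H6. On the pyrimidine, N4 sits beside the furan-bearing carbon, and N4 leads straight to Rh1. What else is on the metal?

A: At the start Rh1 bears cyclopentadienyl and acetate. O3 is the acetate oxygen on the metal, and O2 hangs free.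

B: What kind of step is this?

A: The drawing shows a metalation of an aromatic carbon by rhodium, with the proton passed to a bound carboxylate.

B: Which bonds change?

A: As drawn, Rh1-C6 and H6-O2 form, and C6-H6 breaks. The end has a five-membered ring through Rh1, N4 and C6, with acetic acid held through O3. Where do the shapes come from?

B: Energies and geometries were taken from OrbMol v2, a neural network potential.

A: What does the drawing leave out?

B: At the start C6 is within reach of Rh1, a contact that is not drawn.

A: What charge does it carry?

B: The whole carries a single positive charge, with no counterion.

A: Which form opens the count?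

B: The start is the form with one carboxylate arm free, and the cost of reaching it from the chelate is left out.

A: How does the hydrogen leave C6?

B: C6-H6 is 1.08 Å at the start and 1.28 Å in the transition state. H6-O2 moves from 1.36 Å at the transition state to 0.98 Å at the end. The angle C6-H6-O2 is 170° at the saddle point.

A: And how does the metal take up C6?

B: Rh1-C6 stands at 2.19 Å at the saddle point, against 2.48 Å at the start and 2.01 Å at the end. The angle O3-Rh1-C6 is 98° in the transition structure. The angle N4-Rh1-C6 goes from 78° at the saddle point to 78° at the end.

A: The other contacts?

B: Rh1-N4 stays at 2.10 Å throughout. At the saddle point Rh1-O3 stands at 2.06 Å; it is 2.03 Å at the start and 2.14 Å at the end.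

A: How were the energies refined?

B: OrbMol v2 aims to copy ωB97M-V/def2-TZVPD, and a small network trained at this level on like steps corrected its electronic energies.

A: Their reference?

B: Counting starts at the first minimum, with gas-phase electronic energy.

A: What does the climb cost?

B: This step has a barrier of 8.5 kcal/mol.

A: The barrier belongs to a single starting conformer.

B: Where does it finish?

A: The end lies 11.1 kcal/mol below the start. Electronic energies hold no zero-point energy, while a hydrogen moves in this step.

B: What about the rest of the cycle?

A: Only this one step of the cycle was computed.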